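Let us put the step on the board: `C[Si](C)(C)C[C:6]1=[CH:7][CH:1]=[CH:5][CH2:3][S:8]1>>C[Si](C)(C)C[C:6](/[CH:7]=[CH:1]\[CH:5]=[CH2:3])=[S:8]`. The one bond that has to break is S8-C3, the link between sulfur and the methylene carbon of the ring. We draw no new connection between atoms on the right-hand side, so every other change is a change of bond order along bonds that are already there. S8-C6 rises to a double bond. C3-C5 rises to a double bond, and so does C1-C7. Meanwhile C5-C1 drops to a single bond, and C7-C6 drops to a single bond.

Let us walk round the left-hand structure with the chalk. The ring has six atoms: S8, C3, C5, C1, C7 and C6. C5 and C1 share one ring double bond, and C7 and C6 share the other. The trimethylsilylmethyl group stands on C6 and is still there on the right, where C6 carries sulfur as a thiocarbonyl group. At the far end of the open chain, C3 is a methylene end. No bond to silicon stands among those we have named.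

The step drawn here, read from left to right, is a six-electron ring opening of a 2H-thiopyran, in which the bond from sulfur to the saturated ring carbon breaks, to an open-chain thiocarbonyl compound with a cis middle double bond.

Our questions are plain ones. How high is the saddle point above the ring? How much energy lies between the ring and the open chain? And how far do these two numbers differ from one level of theory to another?

Our structures all come from one optimisation: the saddle point and the minima on both sides are optimised at B3LYP-D3(BJ)/def2-SVP. Every other level we write up today is a single point on those structures.

Energies are given in electronic energy at B3LYP-D3(BJ)/def2-SVP in the gas phase, unless something else is named, and a barrier is counted from the reactant at its lowest located minimum.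

For this step the calculation gives a 24.5 kcal/mol barrier above the reactant at its lowest located minimum, in electronic energy at B3LYP-D3(BJ)/def2-SVP in the gas phase. Between its two ends stands a 13.1 kcal/mol reaction energy between the reactant and the product, each at its lowest located minimum, in electronic energy at B3LYP-D3(BJ)/def2-SVP in the gas phase.

We keep the structures now and take three further levels, one basis set after another. The saddle point here carries a 30.3 kcal/mol barrier above the reactant at its lowest located minimum, in electronic energy at M06-2X/6-31G(d)//B3LYP-D3(BJ)/def2-SVP in the gas phase. The two ends of the step are separated by a 17.0 kcal/mol reaction energy between the reactant and the product, each at its lowest located minimum, in electronic energy at M06-2X/6-31G(d)//B3LYP-D3(BJ)/def2-SVP in the gas phase. What is the shift against our starting number? Set against B3LYP-D3(BJ)/def2-SVP, M06-2X/6-31G(d)//B3LYP-D3(BJ)/def2-SVP raises the barrier, counted from the reactant at its lowest located minimum, by 5.8 kcal/mol, both in electronic energy in the gas phase.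

On to the next entry in our column. The saddle point now carries a 29.7 kcal/mol barrier above the reactant at its lowest located minimum, in electronic energy at M06-2X/6-311+G(d,p)//B3LYP-D3(BJ)/def2-SVP in the gas phase. For the two ends we write down a 16.6 kcal/mol reaction energy between the reactant and the product, each at its lowest located minimum, in electronic energy at M06-2X/6-311+G(d,p)//B3LYP-D3(BJ)/def2-SVP in the gas phase. And the shift here? Set against B3LYP-D3(BJ)/def2-SVP, M06-2X/6-311+G(d,p)//B3LYP-D3(BJ)/def2-SVP raises the barrier, counted from the reactant at its lowest located minimum, by 5.2 kcal/mol, both in electronic energy in the gas phase.

One entry is left. On the same saddle point we now read a 31.0 kcal/mol barrier above the reactant at its lowest located minimum, in electronic energy at M06-2X/def2-TZVP//B3LYP-D3(BJ)/def2-SVP in the gas phase. The two ends come out with a 17.7 kcal/mol reaction energy between the reactant and the product, each at its lowest located minimum, in electronic energy at M06-2X/def2-TZVP//B3LYP-D3(BJ)/def2-SVP in the gas phase. One shift remains for the board. Set against B3LYP-D3(BJ)/def2-SVP, M06-2X/def2-TZVP//B3LYP-D3(BJ)/def2-SVP raises the barrier, counted from the reactant at its lowest located minimum, by 6.5 kcal/mol, both in electronic energy in the gas phase.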